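Let us put on the board what the forecaster could see, and what it could not. It saw the structures, the bonds that change, the level and the medium, and no number of the calculation. We write the step out as it saw it: `CC(C)(C)O[C@:11](Oc1ccccc1)([N@@H+:10](Cc1ccc(C(=O)NO)cc1)Cc1ccc2cccc(Cl)c2n1)[O-:2].c1[c:6]([nH:9]ccc1)=[O:5]>>c1cc(C[N:10]([C@@:11](OC(C)(C)C)([OH:2])Oc2ccccc2)Cc2nc3c(cccc3cc2)Cl)ccc1C(NO)=O.c1cc[c:6]([OH:5])[n:9]c1`

The step is a proton relay by way of 2-pyridone that turns a zwitterionic tetrahedral adduct into the neutral one.

On the left, C11 carries O2 with its formal negative charge, N10 with its formal positive charge and H10, a tert-butoxy group and a phenoxy group. In the pyridone, N9 carries H9 and C6 carries O5. On the right, the former H9 sits on O2 and the former H10 sits on O5, and neither N10 nor N9 is bonded to hydrogen any more. Two bonds form, O2-H9 and H10-O5. Two bonds break, N10-H10 and N9-H9.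

Now we follow the forecaster's thinking with nothing but these drawings in front of us. The forecaster reasoned that in the gas phase the separated charges on O2 and N10 would be very poorly stabilised. It argued that neutralising both should pay for tautomerising the pyridone and be strongly downhill. The forecaster concluded that such a step should be an easy climb.

Then come the two protons. The forecaster reasoned that O2 would be the strongest driving partner. It expected H9 to sit closer to O2 than to N9 at the transition state. It reasoned that the proton on N10 should be unusually acidic with three electronegative oxygens on C11. It expected the N10-H10 bond to be stretched clearly beyond a normal length and short of broken at the transition state.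

Now we turn to the calculation.

The origin of coordinates and energies is a neural network potential, OrbMol v2.

Numbers mean gas-phase electronic energy, measured from the starting minimum; at the start of the path the molecules form a single complex.

How high is the climb? We read a 7.0 kcal/mol barrier. The blind forecast of 3.0 kcal/mol for the barrier turned out 4.0 kcal/mol too low. For the step as a whole we have a reaction energy of 0.1 kcal/mol, between the two end minima, the products staying together as one complex. At this level and between these minima, the step comes out about thermoneutral, not strongly downhill as the forecaster had expected. The start is one located arrangement of the partners, in one conformer, which need not be the lowest.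

Next we take O2 and its incoming proton. In the calculation we find O2-H9 of length 1.00 Å at the path's end and an O2-H9 distance of 1.13 Å in the transition state. The forecast of 1.12 Å for O2-H9 came out 0.01 Å too short.

On the pyridone side of H9 we find N9-H9 at 1.04 Å at the path's reactant end and an N9-H9 distance of 1.39 Å in the transition structure. Lengths are one measure, and we want a second one beside them. GFN2-xTB provided the Wiberg bond orders. Around H9 the saddle point shows a bond order of 0.54 for O2-H9 at the saddle point and a bond order of 0.32 for N9-H9. Two carbon-oxygen bonds belong on the board as well, with a bond order of 1.12 for C11-O2 and a bond order of 1.37 for O5-C6.

That leaves H10, the other proton of the relay. Between H10 and O5 the computed structures have H10-O5 at 1.00 Å at the end of the path and an H10-O5 distance of 1.43 Å in the transition state. Around H10 the saddle point shows a bond order of 0.24 for H10-O5 and a bond order of 0.65 for N10-H10. For N10-H10 itself we write up an N10-H10 distance of 1.05 Å at the start of the path and an N10-H10 distance of 1.13 Å in the transition structure. The forecast of 1.20 Å for N10-H10 came out 0.07 Å too long. The potential imitates ωB97M-V/def2-TZVPD. To match DFT on steps of this kind, the energy of the saddle point was lowered by three tenths of a kcal/mol. Zero-point energy is missing from the electronic energies, and a hydrogen moves in this step.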